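`CCC(=O)[N-:2][N+:1](C)=[CH2:5].FC(F)(F)[C:6]#[CH:4]`

When C5 reaches the triple bond, which of its two carbons does it take? Let us put the two molecules on the board: `CCC(=O)[N-:2][N+:1](C)=[CH2:5]` and `FC(F)(F)[C:6]#[CH:4]`. On the left-hand molecule, N2 carries the formal negative charge and the propanoyl group. N1 carries the formal positive charge and a methyl group, and it is doubly bonded to C5, a methylene end. On the right-hand molecule, C6 carries the trifluoromethyl group and C4 carries the hydrogen.

Two ends meet two ends, and that gives a fork with two branches. We write down one of them: `CCC(=O)[N-:2][N+:1](C)=[CH2:5].FC(F)(F)[C:6]#[CH:4]>>CCC(=O)[N:2]1[N:1](C)[CH2:5][C:6](C(F)(F)F)=[CH:4]1`. Here C5-C6 forms and N2-C4 forms in the same step, with C6, the substituted carbon, bonded to carbon C5. That is the substituted carbon at carbon path, and it leads to `CCC(=O)N1C=C(C(F)(F)F)CN1C`. The other branch is `CCC(=O)[N-:2][N+:1](C)=[CH2:5].FC(F)(F)[C:6]#[CH:4]>>CCC(=O)[N:2]1[N:1](C)[CH2:5][CH:4]=[C:6]1C(F)(F)F`. There C5-C4 forms and N2-C6 forms, with C6 bonded to nitrogen N2. That is the substituted carbon at nitrogen path, and it leads to `CCC(=O)[N:2]1[C:6](C(F)(F)F)=[CH:4][CH2:5][N:1]1C`. Each product holds a five-membered ring. On either branch C5-N1 drops to a single bond, and the carbons of the triple bond end up joined by the double bond of the ring.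

Three questions stand on the board. How far apart are the reacting atoms at each transition state? How high is each barrier? Where do the two transition states differ?

A word on definitions: the bond orders are of Wiberg's kind, in the IAO basis and the charges are IAO charges, at B3LYP-D3(BJ)/def2-SVP. We begin where C5 meets C6. The optimised structure has 2.27 Å for C5-C6 and 2.33 Å for N2-C4 at the transition state of the substituted carbon at carbon path. Pairing C5 with C4 and N2 with C6 gives 2.24 Å for C5-C4 and 2.38 Å for N2-C6 at the transition state of the substituted carbon at nitrogen path. Where do these distances place the two saddle points along their paths? The transition state is early in both paths.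

Now the heights. Both branches leave from the same pair of structures, and we can set them side by side. The setting, unless another is named: electronic energy, ωB97M-V/def2-TZVP//B3LYP-D3(BJ)/def2-SVP, the gas phase, with a barrier measured from the separated molecules. In the calculation, from the substituted carbon at nitrogen path to the substituted carbon at carbon path the barrier in electronic energy above the separated molecules at ωB97M-V/def2-TZVP//B3LYP-D3(BJ)/def2-SVP in the gas phase goes down by 4.7 kcal/mol, from 9.9 kcal/mol to 5.2 kcal/mol. The substituted carbon at carbon path is favoured over the substituted carbon at nitrogen path, of the paths computed.

What sets the two transition states apart? We start with the atoms of the left-hand molecule. The two paths are about the same in the charge on C5 and the charge on N2, all at the transition state. The two carbons of the former triple bond come next. Here we read C6 with a charge of -0.15 e at the transition state of the substituted carbon at carbon path, beside C4 with a charge of -0.14 e. Turning to the other branch, we read C4 with a charge of -0.20 e at the transition state of the substituted carbon at nitrogen path, beside C6 with a charge of -0.08 e.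

How do the two ring products stand against the starting molecules? The reaction energy in electronic energy between the separate, relaxed molecules of the two sides at ωB97M-V/def2-TZVP//B3LYP-D3(BJ)/def2-SVP in the gas phase on the substituted carbon at carbon path, -71.9 kcal/mol, is lower than that on the substituted carbon at nitrogen path, -65.8 kcal/mol.

One comparison of barriers remains. The barrier in electronic energy above the separated molecules at B3LYP-D3(BJ)/def2-SVP in the gas phase on the substituted carbon at carbon path, 1.4 kcal/mol, is lower than that on the substituted carbon at nitrogen path, 4.0 kcal/mol.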